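A: Faced with `N#C[C:10]1=[C:1](C#N)[C@H:4]2[CH2:2][CH2:11][C@@H:8]1[CH:3]=[C:6]2c1ccccn1>>N#C[c:10]1[c:1](C#N)[cH:4][c:6](-c2ccccn2)[cH:3][cH:8]1.[CH2:2]=[CH2:11]`, the forecaster thought of the ring that would remain once the bridge had gone.

B: As drawn, from left to right, this step is a retro-Diels-Alder loss of an alkene from a bicyclooctadiene to an arene.

A: Start with the drawing. C4 and C8 are the bridgeheads, and C2 and C11 make up the saturated bridge between them. The bonds that break are C4-C2 and C8-C11, and the bridge leaves as `C=C`. The ring that stays behind has double bonds between C10 and C1 and between C3 and C6. A cyano group sits on C10, another on C1, and the pyridyl group on C6. That ring ends up as the arene `N#Cc1ccc(-c2ccccn2)cc1C#N`.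

B: What did the forecaster make of that ring?

A: The forecaster reasoned that the new arene ring would be the driving force. That gain should make the step strongly exothermic, and the transition state should then lie on the early side.

B: And the substituents? What were they expected to do to the height of the barrier?

A: The forecaster reasoned that the cyano groups and the pyridyl group would be conjugated with the developing ring. They should lower the barrier somewhat against an unsubstituted bicyclooctadiene.

B: What shape was pictured for the saddle point?

A: The forecaster pictured both bonds lengthening in a single pericyclic step. Both should be stretched at the saddle point, while the new ring should still be unfinished.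

B: Let us turn to the calculation. How are its energies counted?

A: Barriers are counted from the minimum at the reactant end of the path; unless something else is named they are given in electronic energy, in the gas phase, at ωB97M-V/def2-TZVP//B3LYP-D3(BJ)/def2-SVP.

B: Does the medium move the height of the climb?

A: Take one case to begin with: going from the gas phase to the SMD (solvation model based on density) continuum model of acetonitrile at B3LYP-D3(BJ)/def2-SVP, in electronic energy, moves the barrier, counted from the reactant at its lowest located minimum, by 0.2 kcal/mol, which counts as about the same. The other solvent gives a companion case: going from the gas phase to the SMD (solvation model based on density) continuum model of toluene at B3LYP-D3(BJ)/def2-SVP, in electronic energy, moves the barrier, counted from the reactant at its lowest located minimum, by 0.4 kcal/mol, which counts as about the same.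

B: And the height itself, method by method?

A: On the geometries optimised at B3LYP-D3(BJ)/def2-SVP, the saddle point's and those of the minima on both sides, the barrier in electronic energy above the minimum at the reactant end of the path in the gas phase comes to 30.6 kcal/mol at B3LYP-D3(BJ)/def2-SVP, 31.7 kcal/mol at B3LYP/6-31G(d), 30.3 kcal/mol at B3LYP-D3(BJ)/6-31G(d), 33.1 kcal/mol at M06-2X/def2-TZVP and 36.3 kcal/mol at ωB97M-V/def2-TZVP. The blind forecast of 36.0 kcal/mol for the barrier in electronic energy above the minimum at the reactant end of the path at ωB97M-V/def2-TZVP//B3LYP-D3(BJ)/def2-SVP in the gas phase came out 0.3 kcal/mol too low, which counts as a hit.

B: Now the two breaking bonds. Where do they start?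

A: The optimised structure at that end of the path has C4-C2 at 1.57 Å at the reactant end of the path and C8-C11 at 1.57 Å.

B: And at the saddle point, taking the bond at C4?

A: That structure has C4-C2 at 2.08 Å at the transition state. The forecast of 2.24 Å for C4-C2 came out 0.16 Å too long.

B: The bond at C8?

A: The computed geometry has C8-C11 at 2.16 Å. The forecast of 2.28 Å for C8-C11 came out 0.12 Å too long, which counts as a hit.

B: Lengths are one measure. How far have the bonds come by the other?

A: The charges are IAO charges and the bond orders are of Wiberg's kind, in the IAO basis, at B3LYP-D3(BJ)/def2-SVP. The saddle point carries C4-C2 with a bond order of 0.47 at the transition state and C8-C11 with a bond order of 0.43. On average the two breaking bonds stand at 53% of their change in bond order, and the pair shows a synchronicity of 0.96 at the transition state.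

B: What is happening in the ring and in the departing bridge at that point?

A: Within the ring the calculation has C1-C10 with a bond order of 1.46 at the transition state and C3-C6 with a bond order of 1.58. The bridge has C11-C2 with a bond order of 1.44.

B: And the course of the path, with the position of the saddle point on it?

A: Along the path the bonds change in one stage. The blind forecast that the transition state would be early does not hold: the transition state is central.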